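Start with the bonds that have to be made and broken in this reaction: `[CH:5]#[N+:6][CH2-:4].C[C:1]1=[CH:3]C1>>C[C@@:1]12C[C@@H:3]1[CH:5]=[N:6][CH2:4]2`. As drawn, from left to right, this step is a 1,3-dipolar cycloaddition of a nitrile ylide to an alkene. Which bonds are new? Two bonds form, C5-C3 and C4-C1. No drawn bond breaks. What are the partners? The ylide is a chain of three heavy atoms: C5 carries one hydrogen and a triple bond to N6, which bears the positive charge, and C4 is a methylene end with the negative charge. The alkene is a three-membered ring whose double bond joins C1 and C3; you see a methyl group on C1 and one hydrogen on C3. C3-C1 drops to a single bond. What do you get in the product? A five-membered ring of C1, C3, C5, N6 and C4, sharing C3-C1 with the three-membered ring, with a double bond between C5 and N6 and no formal charges. Every barrier here is an electronic energy at B3LYP-D3(BJ)/def2-SVP; no structure was relaxed in a solvent model: each such model acts on the gas-phase geometries as they are; a barrier is counted from the separated molecules. For this step a barrier of 2.9 kcal/mol in the gas phase stands beside one of 3.8 kcal/mol in a conductor-like polarizable continuum model of toluene: a change of +0.9 kcal/mol. Across the 166 steps counted in this class, the median shift of the barrier is +1.0 kcal/mol; eight of ten lie between +0.5 kcal/mol and +1.5 kcal/mol; this step, itself counted, lies within that span. If a further step of this class is in question, the barrier in the gas phase plus 1.0 kcal/mol serves as the estimate of the one in the conductor-like model of toluene, the margin being 0.5 kcal/mol (so far does the span reach from its median); the margin speaks of the shift alone and leaves open whether the continuum model is right. On the present step 2.9 kcal/mol plus 1.0 kcal/mol comes out at 3.9 kcal/mol, beside 3.8 kcal/mol computed in the conductor-like model of toluene, and that leaves 0.1 kcal/mol, inside the margin; the barrier in the gas phase, left as it is, lies 0.9 kcal/mol from the value computed in the conductor-like model of toluene.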